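Question: for the rearrangement `c1cc([C@@H:1]([O:8][CH:7]=[CH2:4])[CH:5]=[CH2:3])ccn1>>c1cc(/[CH:1]=[CH:5]\[CH2:3][CH2:4][CH:7]=[O:8])ccn1`, which numbers can all be quoted as the barrier of its one saddle point?

The bonds change within a ring of six reacting atoms, C1, C5, C3, C4, C7 and O8, which takes a boat shape at the transition state. Read from the drawn structures, C4-C3 forms and O8-C1 breaks. C7-O8 rises to a double bond, and C1-C5 rises to a double bond. C4-C7 drops to a single bond, and C5-C3 drops to a single bond. The reactant `C=CO[C@@H](C=C)c1ccncc1` thus becomes the aldehyde `O=CCC/C=C\c1ccncc1`, with the pyridine ring untouched. How high is the climb, and how does the figure depend on the kind of energy, the level and the medium?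

A convention comes in at this point: energies are given in electronic energy at ωB97M-V/def2-TZVP//B3LYP-D3(BJ)/def2-SVP in the gas phase, unless something else is named, and a barrier is counted from the reactant at its lowest located minimum. On that footing the computed result is a 36.9 kcal/mol barrier in electronic energy above the reactant at its lowest located minimum at ωB97M-V/def2-TZVP//B3LYP-D3(BJ)/def2-SVP in the gas phase.

Now the kind of energy, one after another. With vibrational zero-point terms the saddle point shows a 35.6 kcal/mol barrier in electronic energy with zero-point energy above the reactant at its lowest located minimum at ωB97M-V/def2-TZVP//B3LYP-D3(BJ)/def2-SVP in the gas phase. Thermal terms then lead to a 35.2 kcal/mol barrier in enthalpy above the reactant at its lowest located minimum at ωB97M-V/def2-TZVP//B3LYP-D3(BJ)/def2-SVP in the gas phase. The next kind is a 36.3 kcal/mol barrier in free energy (harmonic, 1 atm) above the reactant at its lowest located minimum at ωB97M-V/def2-TZVP//B3LYP-D3(BJ)/def2-SVP in the gas phase. In the treatment of low modes after Grimme, the entropy of every vibration is placed between that of a harmonic oscillator and that of a free rotor, closer to the rotor the softer the vibration, while zero-point energy and enthalpy stay harmonic. With it the calculation finds a 36.1 kcal/mol barrier in free energy (low modes after Grimme, 1 atm) above the reactant at its lowest located minimum at ωB97M-V/def2-TZVP//B3LYP-D3(BJ)/def2-SVP in the gas phase. At the other standard state the same treatment yields a 36.1 kcal/mol barrier in free energy (low modes after Grimme, 1 M) above the reactant at its lowest located minimum at ωB97M-V/def2-TZVP//B3LYP-D3(BJ)/def2-SVP in the gas phase.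

Next the level of theory, on unchanged geometries: with the saddle point and the minima on both sides kept as optimised at B3LYP-D3(BJ)/def2-SVP, the barrier in electronic energy above the reactant at its lowest located minimum in the gas phase comes to 29.6 kcal/mol at B3LYP-D3(BJ)/def2-SVP, 37.1 kcal/mol at M06-2X/6-311+G(d,p), 37.6 kcal/mol at ωB97X-D/def2-SVP, 36.3 kcal/mol at ωB97X-D/def2-TZVP and 36.9 kcal/mol at ωB97M-V/def2-TZVP. As shifts, set against B3LYP-D3(BJ)/def2-SVP, M06-2X/6-311+G(d,p)//B3LYP-D3(BJ)/def2-SVP raises the barrier, counted from the reactant at its lowest located minimum, by 7.5 kcal/mol, both in electronic energy in the gas phase. Likewise, set against B3LYP-D3(BJ)/def2-SVP, ωB97X-D/def2-SVP//B3LYP-D3(BJ)/def2-SVP raises the barrier, counted from the reactant at its lowest located minimum, by 8.0 kcal/mol, both in electronic energy in the gas phase. With the other basis set, set against B3LYP-D3(BJ)/def2-SVP, ωB97X-D/def2-TZVP//B3LYP-D3(BJ)/def2-SVP raises the barrier, counted from the reactant at its lowest located minimum, by 6.8 kcal/mol, both in electronic energy in the gas phase.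

The medium remains. For toluene, going from the gas phase to the SMD (solvation model based on density) continuum model of toluene at B3LYP-D3(BJ)/def2-SVP, in electronic energy, moves the barrier, counted from the reactant at its lowest located minimum, by 0.8 kcal/mol, which counts as about the same. For acetonitrile, going from the gas phase to the SMD (solvation model based on density) continuum model of acetonitrile at B3LYP-D3(BJ)/def2-SVP, in electronic energy, moves the barrier, counted from the reactant at its lowest located minimum, by 0.5 kcal/mol, which counts as about the same.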